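`COC(=O)[C:6]1=[C:4](C)[CH2:5][S:9](=O)(=O)[CH2:2]1>>COC(=O)[C:6]([C:4](C)=[CH2:5])=[CH2:2].O=[S:9]=O`

`CC(=O)O[C:6]1=[C:4](C)[CH2:5][S:9](=O)(=O)[CH2:2]1>>CC(=O)O[C:6]([C:4](C)=[CH2:5])=[CH2:2].O=[S:9]=O`

The two reactions shown share their class: either one, taken from left to right as drawn, is a cheletropic loss of sulfur dioxide from a 3-sulfolene to a diene.

The methoxycarbonyl member and the acetoxy member have the same ring skeleton on the left-hand side and the same sulfur dioxide among the two molecules on the right-hand side. On the left of each stands a single molecule, a five-membered ring with one sulfur atom in it and two oxygens on that sulfur. In that ring, S9 is bonded to the methylene carbons C2 and C5. The bonds C5-S9 and C2-S9 break, no ring remains on the right, and S9 stands apart with its two oxygens. The other right-hand molecule is an open chain of four carbons, joined in the sequence C2, C6, C4, C5. C5-C4 rises to a double bond, C6-C2 rises to a double bond, and C4-C6 drops to a single bond. The one change from member to member is the group on C6. The methoxycarbonyl member carries an ester group there, joined to C6 through its carbonyl carbon; the acetoxy member carries an acetoxy group, joined to C6 through an oxygen atom. On both sides of each reaction the group stands on C6, itself an atom whose bonds change, and on the left-hand side it is two bonds from S9.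

Only the medium changes; the reaction energies stay electronic and at B3LYP-D3(BJ)/def2-SVP; a reaction energy is, for both members, the difference between the separate, relaxed molecules of the two sides, left-hand side subtracted from right-hand side; the structures of reactants and products were optimised once, in the gas phase, and both media use them; two reaction energies within 1.0 kcal/mol of each other are too close to call; otherwise the more negative one is named as the lower.

In the gas phase, 12.8 kcal/mol is computed as the reaction energy of the methoxycarbonyl member, 9.0 kcal/mol as that of the acetoxy member; the two differ by 3.8 kcal/mol, with the acetoxy member the lower.

In a conductor-like polarizable continuum model of acetonitrile the reaction energy of the methoxycarbonyl member is 16.4 kcal/mol and that of the acetoxy member 11.2 kcal/mol; the difference comes to 5.2 kcal/mol, and the lower value belongs to the acetoxy member.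

The difference, the acetoxy member's reaction energy less the methoxycarbonyl member's, is what a formal exchange would cost or give: the acetoxy member's reaction forwards together with the methoxycarbonyl member's backwards.

The shifts from the gas phase to the conductor-like model of acetonitrile are +3.6 kcal/mol (the methoxycarbonyl member) and +2.2 kcal/mol (the acetoxy member); with its sign, the difference is -3.8 kcal/mol before and -5.2 kcal/mol after the change, 1.4 kcal/mol apart.

For 365 pairs from 285 reactions of the class, one reaction energy shifts by 3.2 kcal/mol and a pair's difference by 0.5 kcal/mol (median sizes); in eight pairs out of ten the difference changes by 0.9 kcal/mol at most; for the 269 pairs that can be ranked in the gas phase, the ranking in the conductor-like model of acetonitrile is the same in 258, reversed in none and too close to call in 11; this pair was itself counted.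

If a further pair from the class is to be judged, take the difference as it stands in the gas phase and use that value in the conductor-like model of acetonitrile: eight pairs out of ten stay within 0.9 kcal/mol; the ranking is kept in 258 of 269 ranked pairs; for a single reaction energy the median shift is 3.2 kcal/mol, two times the difference's 0.5 kcal/mol or more; the accuracy of the continuum model is not what these counts test.

For this pair the rule is off by 1.4 kcal/mol, a miss outside the 0.9 kcal/mol that covers eight pairs in ten; the ranking is the same both times: the acetoxy member lies lower in the gas phase and in the conductor-like model of acetonitrile.

How often such an estimate holds was counted on some computed cases of the class; for further cases it may hold less often.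

The gas-phase reaction energies are better taken from ωB97M-V/def2-TZVP, which on the same geometries gives +21.9 kcal/mol for the methoxycarbonyl member and +18.2 kcal/mol for the acetoxy member.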